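Start with the alkene. In `C[C:5](C)=[CH:8]c1ncco1`, C5 carries two methyl groups, while its neighbour C8 carries one hydrogen and an oxazol-2-yl ring. The other molecule, `[CH2:9]=[S+:7][O-:6]`, is common to all four reactions: a methylene carbon, C9, joined to sulfur, S7, which also bears oxygen, O6. Drawn out in full, with the oxazol-2-yl member as the example, the reaction is `[CH2:9]=[S+:7][O-:6].C[C:5](C)=[CH:8]c1ncco1>>C[C:5]1(C)[O:6][S:7][CH2:9][C@@H:8]1c1ncco1`. C9-C8 forms and O6-C5 forms, C8-C5 drops to a single bond, and C9-S7 drops to a single bond. Each product holds a ring of five atoms: C5, O6, S7, C9 and C8.

Only the group on C8 changes from member to member. Besides the oxazol-2-yl ring there are the difluoromethyl group in `C[C:5](C)=[CH:8]C(F)F`, the formyl group in `C[C:5](C)=[CH:8]C=O` and the trifluoromethyl group in `C[C:5](C)=[CH:8]C(F)(F)F`. Each sits directly on C8, one of the two alkene carbons and an end of the new C9-C8 bond. The four fall into two pairs as drawn. In the formyl and oxazol-2-yl members the atom attached to C8 has a double bond of its own. In the difluoromethyl and trifluoromethyl members that atom is a saturated carbon bearing fluorine, two in one case and three in the other.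

From these drawings the forecaster reasoned, mistakenly, that C8 would be the electrophilic end of the alkene; with a π acceptor such as the formyl group on C8, that end is the far carbon, C5. It reasoned that each group would lower the barrier to the extent that it pulled electron density out of the double bond. The forecaster thought that a group joined through a double bond would also take up the charge building at C8. The forecaster expected that the formyl group would do both best. It thought that the oxazol-2-yl ring would be a weaker acceptor and would come second. The forecaster argued that the trifluoromethyl and difluoromethyl groups would act only through the single bonds. It reasoned that three fluorines would pull harder than two, and that the difluoromethyl member would have the highest barrier.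

Now to the energies: the level is ωB97M-V/def2-TZVP//B3LYP-D3(BJ)/def2-SVP in the gas phase and the energies are given in electronic energy, unless something else is named; a barrier is counted from the separated molecules. The blind forecast that the barriers would rise in the order the formyl member, the oxazol-2-yl member, the trifluoromethyl member and the difluoromethyl member does not hold: in rising order of the barrier in electronic energy above the separated molecules at ωB97M-V/def2-TZVP//B3LYP-D3(BJ)/def2-SVP in the gas phase: the difluoromethyl member, 16.1 kcal/mol, and the formyl member, 16.4 kcal/mol, and the trifluoromethyl member, 17.0 kcal/mol, about the same; the oxazol-2-yl member, 18.3 kcal/mol. Across the four members the calculation gives a range of 2.2 kcal/mol between the lowest and the highest value of the barrier in electronic energy above the separated molecules at ωB97M-V/def2-TZVP//B3LYP-D3(BJ)/def2-SVP in the gas phase in the series.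

What about the energy of the whole reaction, from the two molecules to the ring? In rising order of the reaction energy in electronic energy between the separate, relaxed molecules of the two sides at ωB97M-V/def2-TZVP//B3LYP-D3(BJ)/def2-SVP in the gas phase: the difluoromethyl member, -39.1 kcal/mol, and the trifluoromethyl member, -38.6 kcal/mol, about the same; the oxazol-2-yl member, -36.4 kcal/mol, and the formyl member, -35.5 kcal/mol, about the same.

Next come the two new bonds. For these, the bond orders are of Wiberg's kind, in the IAO basis, at B3LYP-D3(BJ)/def2-SVP. The transition state is early in all four members.

With the oxazol-2-yl ring on C8, the saddle point shows lengths of 2.25 Å for C9-C8 and 2.14 Å for O6-C5 at the transition state of the oxazol-2-yl member. In terms of bond order, C9-C8 has made 36% of its change in bond order and O6-C5 has made 33% of its change in bond order. At the transition state of the oxazol-2-yl member, C9-C8 and O6-C5 are about equally far along.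

The formyl group on C8 comes with lengths of 2.26 Å for C9-C8 and 2.17 Å for O6-C5 at the transition state of the formyl member. C9-C8 has made 35% of its change in bond order, and O6-C5 has made 32% of its change in bond order. C9-C8 and O6-C5 are about equally far along at the transition state of the formyl member.

For the trifluoromethyl group, the optimised structure has lengths of 2.23 Å for C9-C8 and 2.27 Å for O6-C5 at the transition state of the trifluoromethyl member. Here C9-C8 has made 37% of its change in bond order, and O6-C5 has made 27% of its change in bond order.

The difluoromethyl group remains, with lengths of 2.21 Å for C9-C8 and 2.34 Å for O6-C5 at the transition state of the difluoromethyl member. In this structure C9-C8 has made 37% of its change in bond order, and O6-C5 has made 25% of its change in bond order.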